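`[CH:1]#[N+:7][CH2-:9].CCOC(=O)[C:8]#[CH:4]`

Start with what has to be made: two new bonds, C1-C4 and C9-C8, both joining carbon to carbon, and the drawing asks for none to be broken outright. Keep these labels in view as you read the whole change from left to right: `[CH:1]#[N+:7][CH2-:9].CCOC(=O)[C:8]#[CH:4]>>CCOC(=O)[C:8]1=[CH:4][CH:1]=[N:7][CH2:9]1`. The step drawn here, read from left to right, is a 1,3-dipolar cycloaddition of a nitrile ylide to an alkyne.

Take the left side. In the ylide `[CH:1]#[N+:7][CH2-:9]` you have three heavy atoms in a row, C1, N7 and C9. C1 carries one hydrogen and is drawn with a triple bond to N7, N7 bears the positive charge, and C9 is a methylene end with the negative charge. In the alkyne `CCOC(=O)[C:8]#[CH:4]` the triple bond is C4-C8: C4 carries one hydrogen, and C8 carries the ethyl ester group.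

Now the right side, `CCOC(=O)[C:8]1=[CH:4][CH:1]=[N:7][CH2:9]1`. C1 is bonded to C4 and C9 is bonded to C8, the ester group stays on C8, and C4-C8 is drawn as a double bond. The triple bond of the ylide is drawn double as well, and neither the nitrogen nor the methylene carbon carries a formal charge on this side. Every atom on the right comes from the two molecules on the left, so nothing is lost along the way. The drawn product has a five-membered ring with one nitrogen in it.

Two conventions come in here, so that you can walk the path. First, energies are given in electronic energy at B3LYP-D3(BJ)/def2-SVP in the gas phase and a barrier is counted from the complex of the two partners, unless something else is named. Second, by bond order is meant the Wiberg bond order in the IAO basis. Along the path the bonds change in one stage.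

Where does the transition state lie? The transition state lies at 23% of the stretch of the path in which the bonds change. How far have the two forming bonds come at that point? Early or late is judged here by the bond orders: on average the two forming bonds have come 18% of their way at the transition state (early under 40%, late over 60%), which makes it early; the place on the way, in per cent of the stretch, is a second measure.

Now put your finger on the carbons C1 and C4, and on C9 and C8. The point at 24% of the stretch of the path in which the bonds change has an electronic energy at B3LYP-D3(BJ)/def2-SVP in the gas phase of 6.1 kcal/mol above the complex of the two partners, with 2.30 Å for C1-C4 (bond order 0.27), 2.65 Å for C9-C8 (0.14). How high is the barrier? In the calculation the climb comes out as a 6.1 kcal/mol barrier above the complex of the two partners, in electronic energy at B3LYP-D3(BJ)/def2-SVP in the gas phase. Beside it stands a 7.5 kcal/mol barrier above the complex of the two partners, in electronic energy at ωB97M-V/def2-TZVP//B3LYP-D3(BJ)/def2-SVP in the gas phase.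

Stay with the same two pairs, C1 with C4 and C9 with C8, and move on along the path. The point at 75% of the stretch of the path in which the bonds change has an electronic energy at B3LYP-D3(BJ)/def2-SVP in the gas phase of 42.9 kcal/mol below the complex of the two partners, with 1.57 Å for C1-C4 (bond order 1.00), 2.06 Å for C9-C8 (0.69). At 75% of that stretch the path is not yet at its end: the energy there lies 50.1 kcal/mol above the minimum at the product end of the path. The calculation gives a reaction energy of -93.0 kcal/mol between the minima at the two ends of the path, in electronic energy at B3LYP-D3(BJ)/def2-SVP in the gas phase.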